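For the step `COC[CH2:6][OH:9].Fc1cccc([N:1]=[CH2:2])c1>>COC[CH:6]=[O:9].Fc1cccc([NH:1][CH3:2])c1`, how high is the barrier, how long are the changing bonds at the transition state, and where on the path does that transition state stand?

The forecaster reasoned that H6 should leave C6 as a hydride and land on the imine carbon C2. It reasoned that the hydroxyl proton H9 would pass from O9 to the imine nitrogen N1 in the same movement. The forecaster thought that the barrier would come from the cost of pushing a hydride onto a weakly electrophilic carbon with no metal or acid present. It argued that lining up the atoms in one ring would add a geometric cost. The forecaster judged that the methoxymethyl chain on C6 would help the developing carbonyl as a mild donor. It assumed that the fluorine on the ring would make C2 a little more electrophilic and N1 a slightly poorer proton acceptor. The forecaster concluded that these costs and effects would fix the height of the barrier. At the transition state the forecaster expected a stretched O9-H9 bond. It expected H6 to stand roughly midway between C6 and C2, with a forming H6-C2 bond. The forecaster reasoned that imine reduction would roughly balance alcohol oxidation. It concluded that the transition state should sit near the middle of the path.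

Now the answer from the calculation. The step drawn here, read from left to right, is an uncatalysed transfer of two hydrogens from an alcohol to an imine. Partner A is `COC[CH2:6][OH:9]`, which bears H6, H9, C6 and O9, and partner B is `[CH2:2]=[N:1]c1cccc(F)c1`, which bears N1 and C2. Partner A carries the hydroxyl group O9-H9 on C6, and C6 also bears H6 and a chain ending in a methoxy group. Partner B has a double bond C2-N1, with C2 as a methylene end and N1 joined to a benzene ring that bears fluorine in the meta position. Across the step H6-C2 and H9-N1 form, while H6-C6 and O9-H9 break. C6-O9 rises to a double bond and C2-N1 drops to a single bond.

How high is the climb? Unless something else is named, an energy here is an electronic energy at ωB97M-V/def2-TZVP on geometries from B3LYP-D3(BJ)/def2-SVP in the gas phase and a barrier is counted from the separated molecules. The step costs a barrier of 28.6 kcal/mol in electronic energy above the separated molecules at ωB97M-V/def2-TZVP//B3LYP-D3(BJ)/def2-SVP in the gas phase. The blind forecast of 33.0 kcal/mol for the barrier in electronic energy above the separated molecules at ωB97M-V/def2-TZVP//B3LYP-D3(BJ)/def2-SVP in the gas phase turned out 4.4 kcal/mol too high. The overall balance of the step is a -7.8 kcal/mol reaction energy in electronic energy between the separate, relaxed molecules of the two sides at ωB97M-V/def2-TZVP//B3LYP-D3(BJ)/def2-SVP in the gas phase. At this level the step is more downhill than the rough balance that the forecaster expected.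

Next comes the geometry of the saddle point. The bond forming on the imine carbon comes to H6-C2 at 1.11 Å at the product end of the path, and the optimised structure shows H6-C2 at 1.48 Å at the transition state. The forecast of 1.45 Å for H6-C2 turned out 0.03 Å too short, which counts as a hit. On the oxygen side the bond being given up starts from O9-H9 at 0.98 Å at the reactant end of the path, and the same structure has O9-H9 at 1.29 Å at the transition state. The forecast of 1.15 Å for O9-H9 turned out 0.14 Å too short. The two other moving bonds appear there with H9-N1 at 1.19 Å and H6-C6 at 1.27 Å. The motion across the saddle point is a single imaginary frequency of 1323i cm-1. Within that motion, O9-H9 makes up 39% of the stretching of the four forming and breaking bonds in the imaginary mode, and H9-N1 makes up 27% of the stretching of the four forming and breaking bonds in the imaginary mode.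

Which pairing of frontier orbitals lies closer? The partners offer the HOMO of partner A at -7.2 eV at B3LYP-D3(BJ)/def2-SVP and the LUMO of partner B at -1.5 eV at B3LYP-D3(BJ)/def2-SVP. The gap from the HOMO of partner B to the LUMO of partner A at B3LYP-D3(BJ)/def2-SVP, 8.0 eV, is larger than the gap from the HOMO of partner A to the LUMO of partner B at B3LYP-D3(BJ)/def2-SVP, 5.7 eV.

What happens to the electrons on the way up? Bond orders are Wiberg bond orders in the IAO basis and charges are IAO charges, at B3LYP-D3(BJ)/def2-SVP. The two carbons that exchange H6 begin with C6 with a charge of -0.03 e at the reactant end of the path and C2 with a charge of -0.08 e. The saddle point gives them C6 with a charge of 0.08 e at the transition state and C2 with a charge of -0.12 e. Between the molecules, partner A has given up 0.03 e of charge at the transition state, and partner B has taken up 0.03 e of charge at the transition state.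

Where do the bonds stand in their change? The bond order of H9-N1 at the transition state, 0.53, is larger than that of H6-C2, 0.36, and the bond order of H6-C6 at the transition state, 0.57, is larger than that of O9-H9, 0.36. On the H9 side, H9-N1 stands at 57% of its change in bond order at the transition state, and O9-H9 stands at 57% of its change in bond order. On the H6 side, H6-C2 stands at 38% of its change in bond order, and H6-C6 stands at 39% of its change in bond order. Along the path the bonds change in one stage. On average the four forming and breaking bonds stand at 48% of their change in bond order at the transition state, and the calculation assigns a synchronicity of 0.87 at the transition state. As to the place of the saddle point on the path, the blind forecast that the transition state would be central holds: the transition state is central.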